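A dimethylamino group sits on the carbene carbon and a fluorine on the carbon next to it in `C[N:2](C)[C:5][CH2:6]F>>C[N:2](C)/[CH:5]=[CH:6]\F`. As drawn, from left to right, this step is a 1,2-shift of hydrogen in a singlet carbene.

What is the reactant? It is a chain of two carbons, C5 and C6, with neither molecule here holding a ring. C5 carries N2 and C6 and nothing else: two substituents and no hydrogen. N2 bears two methyl groups, and its third bond is N2-C5. C6 carries four substituents: C5, the fluorine, H6 and one further hydrogen without a label.

Which bonds change? H6 leaves C6 and arrives at C5, the atom next to it. H6-C6 breaks and H6-C5 forms: one bond breaks and one forms. C6-C5 rises to a double bond. N2-C5 is drawn as a single bond on both sides of the arrow.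

What stands on the two atoms that exchange H6? On C6, the atom H6 departs from, stand the fluorine and the unnamed hydrogen. On C5, the atom H6 reaches, stands the dimethylamino group, attached through N2. Neither species carries a formal charge, and the two are isomers: no atom enters or departs.

What is new in the product? A double bond joins C5 and C6. C5 now bears the former H6 and N2, and C6 bears the fluorine and one hydrogen. As drawn, N2 and the fluorine stand on the same side of that double bond.

The geometries come from B3LYP-D3(BJ)/def2-SVP; the barriers, electronic energies in the gas phase, count from the reactant at its lowest located minimum. Between B3LYP-D3(BJ)/def2-SVP and B3LYP-D3(BJ)/def2-TZVP this step's barrier moves by +2.4 kcal/mol: from 26.2 kcal/mol to 28.6 kcal/mol. Of its class 117 steps are computed alike: for them that move has a median of +1.0 kcal/mol, and eight of ten lie between +0.3 kcal/mol and +1.8 kcal/mol: this step lies over the upper end of that span. Add the class's median to a barrier at B3LYP-D3(BJ)/def2-SVP: in eight of ten or more of these steps the sum lay within 0.8 kcal/mol of the barrier at B3LYP-D3(BJ)/def2-TZVP; on a next step of the class allow for as much. For this step the sum did not come within the allowance: 27.2 kcal/mol, 1.4 kcal/mol from its barrier at B3LYP-D3(BJ)/def2-TZVP; taken as it is, the barrier at B3LYP-D3(BJ)/def2-SVP misses that at B3LYP-D3(BJ)/def2-TZVP by 2.4 kcal/mol; this step is itself among the 117 steps counted.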